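Let us put the step on the board: `FC(F)(F)c1ccc(-c2cc[n:1]cc2)cc1.[CH2:2]1[O:6][O:4]1>>FC(F)(F)c1ccc(-c2cc[n+:1]([O-:6])cc2)cc1.[CH2:2]=[O:4]`. The forecaster thought first of the lone pair on N1 and pictured it attacking O6 along the axis of the weak oxygen-oxygen bond. The step drawn here, read from left to right, is an oxidation of a pyridine at nitrogen to its N-oxide by a dioxirane. Partner A is `FC(F)(F)c1ccc(-c2cc[n:1]cc2)cc1`, which bears N1, and partner B is `[CH2:2]1[O:6][O:4]1`, which bears C2, O4 and O6. Reading the drawing, we see C2, O4 and O6 joined in a three-membered ring on the left. On the right O6 is bound to N1 alone, and C2 carries O4 by a double bond. So N1-O6 forms, O6-O4 and O6-C2 break, and O4-C2 rises to a double bond.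

The forecaster judged the nitrogen a moderate nucleophile. It reasoned that the aryl group with its trifluoromethyl group should draw some electron density away from N1 through the biaryl link, and that this effect should stay small across two rings. The forecaster thought the dioxirane a very reactive oxygen donor with a weak oxygen-oxygen bond. The forecaster concluded that these two considerations should fix a figure for the barrier above the complex. It reasoned that a strongly exothermic step from a peroxide ring should have an early transition state. The forecaster expected N1-O6 to be still long at that point. The forecaster expected O6-C2 to be only slightly lengthened from its ring value since the carbonyl should form once the oxygen-oxygen bond had largely yielded.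

With that on the board we turn to the calculation. Unless something else is named, an energy here is an enthalpy at ωB97M-V/def2-TZVP on geometries from B3LYP-D3(BJ)/def2-SVP in the gas phase and a barrier is counted from the complex of the two partners. We start with the whole step, which comes to a reaction energy of -30.4 kcal/mol at ωB97M-V/def2-TZVP//B3LYP-D3(BJ)/def2-SVP in the gas phase, in enthalpy, between the minima at the two ends of the path. Then we split the climb into what distorts each molecule and what holds the two together. The electronic distortion energy of partner A at B3LYP-D3(BJ)/def2-SVP in the gas phase, 1.5 kcal/mol, is smaller than that of partner B, 33.2 kcal/mol. The 1.5 kcal/mol of electronic energy to distort partner A, the 33.2 kcal/mol of electronic energy to distort partner B and the electronic interaction energy of -24.1 kcal/mol between them add up to the barrier of 10.6 kcal/mol in electronic energy above the separated molecules at B3LYP-D3(BJ)/def2-SVP in the gas phase. Next we leave electronic energies and come to the climb in enthalpy. The calculation arrives at a barrier of 24.2 kcal/mol at ωB97M-V/def2-TZVP//B3LYP-D3(BJ)/def2-SVP in the gas phase, in enthalpy, above the complex of the two partners. The blind forecast of 12.0 kcal/mol for the barrier in enthalpy above the complex of the two partners at ωB97M-V/def2-TZVP//B3LYP-D3(BJ)/def2-SVP in the gas phase came out 12.2 kcal/mol too low.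

Now the frontier orbitals. Here the gap from the HOMO of partner A to the LUMO of partner B at B3LYP-D3(BJ)/def2-SVP, 6.4 eV, is larger than the gap from the HOMO of partner B to the LUMO of partner A at B3LYP-D3(BJ)/def2-SVP, 5.7 eV. Electrons are the next question, and we need to fix our terms. For the rest of the board, the bond orders are of Wiberg's kind, in the IAO basis and the charges are IAO charges, at B3LYP-D3(BJ)/def2-SVP. How much charge has crossed between the molecules at the saddle point? Partner A has given up 0.48 e of charge at the transition state. We look at O4, the oxygen that stays with C2, and find O4 with a charge of -0.23 e at the reactant end of the path and O4 with a charge of -0.48 e at the transition state.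

Now the geometry, beginning with the new bond: the optimised structures have N1-O6 at 1.27 Å at the product end of the path and N1-O6 at 1.77 Å at the transition state. The forecast of 1.97 Å for N1-O6 came out 0.20 Å too long. The ring bond from O6 to carbon comes next on the board, with O6-C2 at 1.38 Å at the reactant end of the path and O6-C2 at 1.45 Å at the transition state. The forecast of 1.46 Å for O6-C2 came out 0.01 Å too long, which counts as a hit. For the oxygen-oxygen bond the structures give O6-O4 at 1.49 Å at the reactant end of the path and O6-O4 at 1.95 Å at the transition state.

How far has each bond come on its way? N1-O6 has made 41% of its change in bond order, O6-O4 has made 56% of its change in bond order, and O6-C2 has made 14% of its change in bond order. On average the three forming and breaking bonds stand at 37% of their change in bond order. The blind forecast that the transition state would be early holds: the transition state is early.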